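Put yourself in the forecaster's place before `COC/[N:1]=[CH:8]/[CH:3]=[CH:2]\[O:5][C:7](C)=O>>COC[N:1](/[CH:8]=[CH:3]\[CH:2]=[O:5])[C:7](C)=O`: the forecaster pictured the lone pair on N1 attacking the ester carbonyl carbon C7. As drawn, from left to right, this step is a 1,5-shift of an acyl group from oxygen to nitrogen.

Read the drawing with me before going on. You can see that N1-C7 forms and O5-C7 breaks. Look along the chain as well: on the left N1 has a double bond to C8 and C3 has a double bond to C2. On the right, C8-C3 rises to a double bond, C2-O5 rises to a double bond, N1-C8 drops to a single bond and C3-C2 drops to a single bond.

What can you make of that with no computer at hand? The forecaster reasoned that the conjugated chain would let the electrons flow in one concerted motion. The double bonds should shift along the chain, and O5 should leave as the oxygen of a new aldehyde. The forecaster judged that an enol ester and an imine would be traded for an amide and a conjugated enal, so the step should be clearly exothermic.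

Where would you put the transition state on the path? Because the step should be exothermic, the forecaster expected it toward the reactant side, and it concluded that the transition state would be early. The forming bond N1-C7 should still be fairly long. The breaking bond O5-C7 should have stretched only moderately from its ester value. The whole structure should look like a nitrogen adding to the ester carbonyl, short of a finished amide.

And how much energy would all of this cost? The forecaster argued that a cyclic transition state should allow good angles of attack and departure. It assumed that an uncatalysed transfer would have no solvent or proton shuttle to assist, and it inferred a figure for the barrier from those two thoughts.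

Now you can turn to the calculation. It locates a saddle point with a single imaginary frequency of 338i cm-1.

How high is that saddle point? Barriers are counted from the minimum at the reactant end of the path; unless something else is named they are given in enthalpy, in the gas phase, at ωB97M-V/def2-TZVP//B3LYP-D3(BJ)/def2-SVP. For the step as a whole the calculation has a -5.0 kcal/mol reaction energy in enthalpy between the minima at the two ends of the path at ωB97M-V/def2-TZVP//B3LYP-D3(BJ)/def2-SVP in the gas phase. And the climb? With the saddle point and the minima on both sides kept as optimised at B3LYP-D3(BJ)/def2-SVP, the barrier in enthalpy above the minimum at the reactant end of the path in the gas phase comes to 6.7 kcal/mol at B3LYP-D3(BJ)/def2-SVP, 8.3 kcal/mol at B3LYP-D3(BJ)/def2-TZVP, 7.0 kcal/mol at PBE0-D3(BJ)/def2-TZVP, 9.9 kcal/mol at ωB97X-D/def2-TZVP and 9.8 kcal/mol at ωB97M-V/def2-TZVP. The blind forecast of 24.0 kcal/mol for the barrier in enthalpy above the minimum at the reactant end of the path at ωB97M-V/def2-TZVP//B3LYP-D3(BJ)/def2-SVP in the gas phase lies 14.2 kcal/mol over the calculated value.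

What about the geometry? Take the nitrogen side, where the optimised structures have an N1-C7 distance of 1.42 Å at the product end of the path and an N1-C7 distance of 1.89 Å at the transition state. The forecast of 1.95 Å for N1-C7 is 0.06 Å longer than the calculated value and counts as a hit. The oxygen side starts from an O5-C7 distance of 1.38 Å at the reactant end of the path and reaches an O5-C7 distance of 1.54 Å at the transition state. The forecast of 1.70 Å for O5-C7 is 0.16 Å longer than the calculated value.

Lengths are one measure, and you now need a second one. By bond order is meant the Wiberg bond order in the IAO basis, by charge the IAO charge, at B3LYP-D3(BJ)/def2-SVP. For the two bonds in question the calculation has a bond order of 0.43 for N1-C7 at the transition state and a bond order of 0.69 for O5-C7. Along the chain stand a bond order of 1.23 for C8-C3 and a bond order of 1.64 for N1-C8, next to a bond order of 1.25 for C2-O5 and a bond order of 1.56 for C3-C2.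

What do the atoms carry? The nitrogen shows N1 with a charge of -0.30 e at the reactant end of the path and N1 with a charge of -0.23 e at the transition state. On the oxygen you find O5 with a charge of -0.32 e at the reactant end of the path and O5 with a charge of -0.34 e at the transition state. The acetyl carbon has C7 with a charge of 0.54 e at the reactant end of the path and C7 with a charge of 0.51 e at the transition state.

Now look at the motion across the saddle point. Of the stretching of the two forming and breaking bonds in the imaginary mode, N1-C7 makes up 81%.

How far along the path does all this stand? N1-C7 has covered 41% of the way to its product bond order at the transition state, and O5-C7 has covered 29% of the way to its product bond order. On average the two forming and breaking bonds stand at 35% of their change in bond order. The same structure has a synchronicity of 0.84 at the transition state. The blind forecast that the transition state would be early holds: the transition state is early.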